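Faced with `[BH3-:7][NH3+:5].N#Cc1cccc([C:6](C(F)F)=[O:8])c1>>[BH2:7][NH2:5].N#Cc1cccc([C@H:6](C(F)F)[OH:8])c1`, the forecaster pictured one stroke in which H7 would pass from B7 to C6 while H5 would pass from N5 to O8. The step drawn here, read from left to right, is a transfer of two hydrogens from an amine borane to a carbonyl group. Partner A is `[BH3-:7][NH3+:5]`, which bears H7, H5, N5 and B7, and partner B is `N#Cc1cccc([C:6](=[O:8])C(F)F)c1`, which bears C6 and O8.

Let us read the drawing on our board before anything else. On partner B, C6 carries a difluoromethyl group and an aryl ring, and that ring has a cyano group in the meta position. Two bonds form, H5-O8 and H7-C6, two break, H5-N5 and B7-H7, and C6-O8 drops to a single bond.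

Now we follow the forecaster. It reasoned that both groups would make C6 markedly electrophilic. The forecaster argued that boron should release H7 readily to so electron-poor a carbon. H5-N5 was thought to be the stiffer bond. The forecaster expected H5 to trail. It pictured H7 roughly midway between B7 and C6. H5 would be at an earlier point of its transfer, still close to N5. The activation of the ketone should bring the barrier down. The forecaster expected a substantially exothermic step, and it reasoned that this would push the transition state toward the reactant side. The forecaster concluded that the transition state would be early.

Now we turn to what the calculation gives, taking the geometry first. We begin with the two bonds that must go: the path starts from an H5-N5 distance of 1.03 Å at the reactant end of the path and a B7-H7 distance of 1.23 Å.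

Now the hydrogen heading for C6: the optimised structure has an H7-C6 distance of 1.42 Å at the transition state. The forecast of 1.40 Å for H7-C6 is 0.02 Å shorter than the calculated value and counts as a hit. On the oxygen side we read an H5-O8 distance of 1.45 Å. The forecast of 1.45 Å for H5-O8 is exactly the calculated value and counts as a hit. Back on partner A, we find an H5-N5 distance of 1.11 Å and a B7-H7 distance of 1.36 Å.

We want a yardstick for bond change, and here it is: charges are IAO charges and bond orders are Wiberg bond orders in the IAO basis, at B3LYP-D3(BJ)/def2-SVP. Around H7, H7-C6 has made 41% of its change in bond order at the transition state, and B7-H7 has made 45% of its change in bond order. Around H5, H5-O8 has made 24% of its change in bond order, and H5-N5 has made 24% of its change in bond order. Along the path H5-O8 and H5-N5 change together. Writing the orders themselves beside each other, the bond order of H7-C6 at the transition state, 0.39, is larger than that of H5-O8, 0.23, and the bond order of H5-N5 at the transition state, 0.66, is larger than that of B7-H7, 0.53. Between the heavy atoms we find C6-O8 with a bond order of 1.40 at the transition state and B7-N5 with a bond order of 0.89. The four forming and breaking bonds have made 34% of their change in bond order on average, and the calculation assigns a synchronicity of 0.81 at the transition state. That brings us to the look of the saddle point: the blind forecast that the transition state would be early holds: the saddle point is early. Between the two partners, partner A has given up 0.31 e of charge at the transition state, and partner B has taken up 0.31 e of charge at the transition state.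

Before any energy goes on the board, we fix our convention: barriers are counted from the separated molecules; unless something else is named they are given in electronic energy, in the gas phase, at ωB97M-V/def2-TZVP//B3LYP-D3(BJ)/def2-SVP. Across the whole step the calculation has a reaction energy in electronic energy between the separate, relaxed molecules of the two sides at ωB97M-V/def2-TZVP//B3LYP-D3(BJ)/def2-SVP in the gas phase that comes to -26.7 kcal/mol. The orbitals come next, and we write down the HOMO of partner A at -7.4 eV at B3LYP-D3(BJ)/def2-SVP and the LUMO of partner B at -2.8 eV at B3LYP-D3(BJ)/def2-SVP. The gap from the HOMO of partner B to the LUMO of partner A at B3LYP-D3(BJ)/def2-SVP, 8.1 eV, is larger than the gap from the HOMO of partner A to the LUMO of partner B at B3LYP-D3(BJ)/def2-SVP, 4.6 eV. What about the price of reaching the saddle point? The change of shape on one side costs 15.5 kcal/mol of electronic energy to distort partner A into its transition-state shape at B3LYP-D3(BJ)/def2-SVP in the gas phase. The other side costs 16.1 kcal/mol of electronic energy to distort partner B into its transition-state shape at B3LYP-D3(BJ)/def2-SVP in the gas phase. Against these we set an electronic interaction energy of -35.9 kcal/mol between the two distorted partners at the transition state at B3LYP-D3(BJ)/def2-SVP in the gas phase. The path has a single stage.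

How high is the pass? We write up an 8.3 kcal/mol barrier in electronic energy above the complex of the two partners at ωB97M-V/def2-TZVP//B3LYP-D3(BJ)/def2-SVP in the gas phase. Last on the board comes a 1.9 kcal/mol barrier in electronic energy above the separated molecules at ωB97M-V/def2-TZVP//B3LYP-D3(BJ)/def2-SVP in the gas phase. The blind forecast of 16.0 kcal/mol for the barrier in electronic energy above the separated molecules at ωB97M-V/def2-TZVP//B3LYP-D3(BJ)/def2-SVP in the gas phase lies 14.1 kcal/mol over the calculated value.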